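Question: for the rearrangement `C=[C:7](C/[C:2](O)=[CH:3]/N)[O:4]C>>C=[C:7]1C[C@:2]1(O)[C@@H:3](N)[O:4]C`, what would a reader of the structures alone forecast for the barrier, for the two carbon-oxygen distances and for the position of the transition state, and what does the calculation give?

The forecaster could see the two drawn structures, the list of bonds that change, the level and the medium. It saw no energy, no distance and no bond order. The reactant is `C=[C:7](C/[C:2](O)=[CH:3]/N)[O:4]C` and the product is `C=[C:7]1C[C@:2]1(O)[C@@H:3](N)[O:4]C`. Read side by side, they show four changes. C2-C7 forms and closes a ring of three carbon atoms. C3-O4 forms, C7-O4 breaks, so the methoxy group sits on C7 in the reactant and on C3 in the product. C2-C3 drops to a single bond. C7 carries its exocyclic methylene group on both sides. The four reacting atoms make a ring of four at the saddle point.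

The forecaster reasoned that a transfer within four centres is geometrically awkward, and it thought that the orbitals at the four atoms could not all align at once. It argued that the product is costly through its small ring, while the reactant was thought to be stabilised at both of its double bonds. The forecaster judged the methoxy group a poor leaving group, so it expected the cost to fall on the carbon-oxygen cleavage. From this the forecaster concluded that the barrier should exceed that of a normal substitution or cycloaddition. The forecaster inferred that a product lying above the reactant should give a transition state that looks like the product, that is, a late one. It pictured the oxygen roughly in the middle of its transfer, and it expected the two carbon-oxygen distances to be of similar length, with the breaking bond stretched beyond its normal value.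

Now the calculation, geometry before energy. The saddle point shows lengths of 1.58 Å for C2-C7 and 2.10 Å for C3-O4 and 1.79 Å for C7-O4 at the transition state. For what lies behind the distances, charges are IAO charges and bond orders are Wiberg bond orders in the IAO basis, at B3LYP-D3(BJ)/def2-SVP on the data set's geometries. On the ring closure: C2-C7 has made 78% of its change in bond order at the transition state. On the two bonds to oxygen: C3-O4 has made 31% of its change in bond order, and C7-O4 has made 53% of its change in bond order. The former double bond appears as C2-C3 with a bond order of 1.10. As a summary figure, on average the three forming and breaking bonds stand at 54% of their change in bond order. The migrating oxygen appears as O4 with a charge of -0.49 e.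

The energies need a convention: unless something else is named, an energy here is an electronic energy at B3LYP-D3/TZVP in the gas phase, and a barrier is counted from the reactant as the data set optimised it on its own. The RGD1 data set gives the energies, at B3LYP-D3/TZVP; ours, on the set's geometries, are the bond orders and charges, at B3LYP-D3(BJ)/def2-SVP; the set assigned the saddle point to this reaction with a trained classifier, and it reports no path followed from it at a DFT level. The calculation gives an 87.0 kcal/mol barrier in electronic energy at B3LYP-D3/TZVP in the gas phase (above the reactant as the data set optimised it on its own). Between the two sides it gives a reaction energy in electronic energy at B3LYP-D3/TZVP in the gas phase (between the molecules of the two sides, each as the data set optimised it on its own) that comes to 26.9 kcal/mol. For the back reaction it gives a reverse barrier in electronic energy at B3LYP-D3/TZVP in the gas phase (above the product as the data set optimised it on its own) that comes to 60.1 kcal/mol.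

The verdicts come item by item. On the height: the blind forecast of 50.0 kcal/mol for the barrier in electronic energy at B3LYP-D3/TZVP in the gas phase (above the reactant as the data set optimised it on its own) was 37.0 kcal/mol too low. On the position of the saddle point: the blind forecast that the transition state would be late does not hold: the saddle point is central. On the forming carbon-oxygen bond: the blind forecast of 2.05 Å for C3-O4 at the transition state was 0.05 Å too short, which counts as a hit. On the breaking carbon-oxygen bond: the forecast of 1.95 Å for C7-O4 was 0.16 Å too long.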